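Read the drawing before believing anything about it: `C[CH2:9][OH:6].c1ccc(/[CH:5]=[N:7]/c2ncco2)cc1>>C[CH:9]=[O:6].c1ccc([CH2:5][NH:7]c2ncco2)cc1`. C9 carries a methyl group and H9, and its neighbour O6 carries H6. On the other side, C5 carries a phenyl ring and stands double-bonded to N7, and N7 carries an oxazole ring. As drawn, from left to right, this step is an uncatalysed transfer of two hydrogens from an alcohol to an imine. Which bonds must change? H9-C5 and H6-N7 form, while H9-C9 and O6-H6 break. C9-O6 rises to a double bond and C5-N7 drops to a single bond.

What might one look for from these structures alone? The forecaster reasoned that H9 would travel as a hydride-like unit to C5 and that H6 would travel as a proton to N7. It expected such a hydride move between two carbons to be costly with no metal or acid to help. The forecaster argued that the proton would move first. It reasoned that a proton on N7 would make C5 more electrophilic and that O6 would then push H9 out of C9. The forecaster expected a central transition state. The path should then run in two stages through one saddle, with proton motion first and hydride motion second.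

For the test, energies are given in electronic energy at B3LYP-D3(BJ)/def2-SVP in the gas phase and a barrier is counted from the complex of the two partners, unless something else is named. Throughout, by bond order is meant the Wiberg bond order in the IAO basis.

Where do H9 and H6 stand near the start of the stretch? 3% into the stretch of the path in which the bonds change, the electronic energy at B3LYP-D3(BJ)/def2-SVP in the gas phase stands at 7.4 kcal/mol above the complex of the two partners; H9-C5 is 2.00 Å long (bond order 0.04), H6-N7 is 1.75 Å long (0.10), H9-C9 is 1.11 Å long (0.90), O6-H6 is 0.98 Å long (0.77).

Where does the transition state lie on that stretch? 58% of the stretch of the path in which the bonds change lies before the transition state. And how far have the bonds come there? The blind forecast that the transition state would be central holds: judged by how far the bond changes have come at the transition state, 51% on average (under 40% early, over 60% late), the transition state is central; the per cent of the stretch says where it lies on the way, which is another measure.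

How high is that saddle? The calculation gives a 34.4 kcal/mol barrier at ωB97M-V/def2-TZVP//B3LYP-D3(BJ)/def2-SVP in the gas phase, in electronic energy, above the complex of the two partners. The path itself carries a 29.6 kcal/mol barrier at B3LYP-D3(BJ)/def2-SVP in the gas phase, in electronic energy, above the complex of the two partners. The blind forecast of 39.0 kcal/mol for the barrier in electronic energy above the complex of the two partners at B3LYP-D3(BJ)/def2-SVP in the gas phase proved 9.4 kcal/mol too high.

Can the path say which of H6-N7 and H9-C5 moves first? H6-N7 is half changed at 56% of the stretch of the path in which the bonds change, and H9-C5 is half changed at 61% of that stretch. The blind forecast that H6-N7 would change before H9-C5 along the path stays open: the calculation does not settle it.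

And the two bonds that break, H9-C9 and O6-H6? H9-C9 is half changed at 60% of the stretch of the path in which the bonds change, and O6-H6 is half changed at 56% of that stretch. What do the two hydrogens show at the transition state itself? H9-C9 and H9-C5 are about equally far along at the transition state, and O6-H6 and H6-N7 are about equally far along at the transition state.

How many stages does the path have? The blind forecast that the path would run in two stages does not hold: the path has a single stage.

How do H9 and H6 stand near the close of the stretch? 99% into the stretch of the path in which the bonds change, the electronic energy at B3LYP-D3(BJ)/def2-SVP in the gas phase stands at 8.3 kcal/mol above the complex of the two partners; H9-C5 is 1.12 Å long (bond order 0.85), H6-N7 is 1.02 Å long (0.82), H9-C9 is 1.85 Å long (0.06), O6-H6 is 1.73 Å long (0.07). From the point at 99% of that stretch the energy has 18.1 kcal/mol yet to fall to the minimum at the product end of the path. For the whole step the calculation finds a -9.8 kcal/mol reaction energy at B3LYP-D3(BJ)/def2-SVP in the gas phase, in electronic energy, between the minima at the two ends of the path.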